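The reaction as drawn is `CC[N+:4](=[CH2:5])[O-:7].c1cc(C[C:2]#[CH:1])co1>>CC[N:4]1[CH2:5][C:2](Cc2ccoc2)=[CH:1][O:7]1`. In `[CH2:5]=[N+:4]([O-:7])CC`, N4 bears an ethyl group and a formal positive charge, O7 bears a formal negative charge, and C5 is a bare methylene end double-bonded to N4. In `[CH:1]#[C:2]Cc1ccoc1`, C1 is the terminal carbon of the triple bond and bears a hydrogen, while C2 bears a methylene group that links it to a furan ring. As drawn, from left to right, this step is a 1,3-dipolar cycloaddition of a nitrone to an alkyne. C5-C2 and O7-C1 are the two bonds that form. The product `CCN1CC(Cc2ccoc2)=CO1` contains a five-membered ring.

From the structures one would expect the group on C2 to act as a simple alkyl-type substituent with no conjugation to the triple bond. The forecaster reasoned that an unactivated alkyne of this kind reacted with a nitrone more slowly than an electron-poor one. It argued that an alkyne offered less favourable orbital overlap than an alkene, and it expected an upward push on the barrier from that. The open methylene end at C5 was thought to lower the barrier a little. The forecaster expected energy to be released as one alkyne pi bond and the nitrone carbon-nitrogen pi bond gave way to two new single bonds. Some ring tension should temper that release.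

What follows is electronic energy at ωB97M-V/def2-TZVP on geometries from B3LYP-D3(BJ)/def2-SVP in the gas phase, with each barrier counted from the separated molecules, wherever nothing else is named. The calculation finds a barrier of 13.7 kcal/mol in electronic energy above the separated molecules at ωB97M-V/def2-TZVP//B3LYP-D3(BJ)/def2-SVP in the gas phase. The blind forecast of 14.0 kcal/mol for the barrier in electronic energy above the separated molecules at ωB97M-V/def2-TZVP//B3LYP-D3(BJ)/def2-SVP in the gas phase turned out 0.3 kcal/mol too high, which counts as a hit.

Zero-point energy enters next, with a barrier of 15.2 kcal/mol in electronic energy with zero-point energy above the separated molecules at ωB97M-V/def2-TZVP//B3LYP-D3(BJ)/def2-SVP in the gas phase. Enthalpy brings a barrier of 14.6 kcal/mol in enthalpy above the separated molecules at ωB97M-V/def2-TZVP//B3LYP-D3(BJ)/def2-SVP in the gas phase. Turning to free energy, the climb comes out as a barrier of 28.2 kcal/mol in free energy (harmonic, 1 atm) above the separated molecules at ωB97M-V/def2-TZVP//B3LYP-D3(BJ)/def2-SVP in the gas phase. A different treatment of the low modes gives a barrier of 28.9 kcal/mol in free energy (low modes after Grimme, 1 atm) above the separated molecules at ωB97M-V/def2-TZVP//B3LYP-D3(BJ)/def2-SVP in the gas phase. The standard state of a free energy for dissolved molecules is the fixed reference concentration at which each species is counted, in place of the fixed reference pressure of a gas. With that change of standard state, the calculation places a barrier of 26.3 kcal/mol in free energy (harmonic, 1 M) above the separated molecules at ωB97M-V/def2-TZVP//B3LYP-D3(BJ)/def2-SVP in the gas phase, and the low-mode treatment gives a barrier of 27.0 kcal/mol in free energy (low modes after Grimme, 1 M) above the separated molecules at ωB97M-V/def2-TZVP//B3LYP-D3(BJ)/def2-SVP in the gas phase.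

The choice of method is the next variable. One set of structures, the saddle point and the minima on both sides as optimised at B3LYP-D3(BJ)/def2-SVP, gives a barrier in electronic energy above the separated molecules in the gas phase of 8.1 kcal/mol at B3LYP-D3(BJ)/def2-SVP, 15.8 kcal/mol at B3LYP/6-31G(d), 10.3 kcal/mol at ωB97X-D/def2-SVP, 15.1 kcal/mol at ωB97X-D/def2-TZVP and 13.7 kcal/mol at ωB97M-V/def2-TZVP. Next, with B3LYP-D3(BJ)/def2-SVP as the reference, B3LYP/6-31G(d)//B3LYP-D3(BJ)/def2-SVP gives a barrier, counted from the separated molecules, that is 7.7 kcal/mol higher, in electronic energy in the gas phase. In the other two cases, with B3LYP-D3(BJ)/def2-SVP as the reference, ωB97X-D/def2-SVP//B3LYP-D3(BJ)/def2-SVP gives a barrier, counted from the separated molecules, that is 2.2 kcal/mol higher, in electronic energy in the gas phase, and with B3LYP-D3(BJ)/def2-SVP as the reference, ωB97X-D/def2-TZVP//B3LYP-D3(BJ)/def2-SVP gives a barrier, counted from the separated molecules, that is 7.0 kcal/mol higher, in electronic energy in the gas phase. Solvent comes last. With the polar medium, the barrier, counted from the separated molecules, rises by 3.8 kcal/mol on the way from the gas phase into a conductor-like polarizable continuum model of acetonitrile, at B3LYP-D3(BJ)/def2-SVP, in electronic energy, and the barrier, counted from the separated molecules, rises by 3.2 kcal/mol on the way from the gas phase into the SMD (solvation model based on density) continuum model of acetonitrile, at B3LYP-D3(BJ)/def2-SVP, in electronic energy. With the second solvent, the barrier, counted from the separated molecules, rises by 2.1 kcal/mol on the way from the gas phase into a conductor-like polarizable continuum model of toluene, at B3LYP-D3(BJ)/def2-SVP, in electronic energy, and the barrier, counted from the separated molecules, rises by 2.0 kcal/mol on the way from the gas phase into the SMD (solvation model based on density) continuum model of toluene, at B3LYP-D3(BJ)/def2-SVP, in electronic energy.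

The path ends with a -43.5 kcal/mol reaction energy in electronic energy between the minima at the two ends of the path at ωB97M-V/def2-TZVP//B3LYP-D3(BJ)/def2-SVP in the gas phase. The same minima carry a -42.4 kcal/mol reaction energy in electronic energy between the minima at the two ends of the path at B3LYP-D3(BJ)/def2-SVP in the gas phase. The separate molecules show a -50.2 kcal/mol reaction energy in electronic energy between the separate, relaxed molecules of the two sides at ωB97M-V/def2-TZVP//B3LYP-D3(BJ)/def2-SVP in the gas phase. The blind forecast of -36.0 kcal/mol for the reaction energy in electronic energy between the separate, relaxed molecules of the two sides at ωB97M-V/def2-TZVP//B3LYP-D3(BJ)/def2-SVP in the gas phase turned out 14.2 kcal/mol too high.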